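Let us put on the board what the forecaster could see: the two reactants `[H]/[C-:9]=[O+:6]\[H]` and `CC(N)(O)[CH2:4]C`, the product `CC(N)(O)[CH:4](C)[CH2:9][OH:6]`, and the list of bonds that change. What it could not see is any number of the calculation. From the drawings alone we read this much: C9 carries one hydrogen and O6 in the reactant, C4 carries H4 and a methyl group, and the neighbour of C4 bears a methyl, an amino and a hydroxyl group. Between the reactants and the product, C9-H4 forms, C4-C9 forms and C4-H4 breaks. At the saddle point the reacting atoms C4, H4 and C9 make a ring of three atoms.

Now the forecaster's reasoning. The forecaster reasoned that the lone pair on O6 would feed the empty orbital on C9 and make the carbene a weaker electrophile than the parent carbene, so that a real barrier should appear. It reasoned that the amino and hydroxyl groups next to C4 would pull electrons away and should slightly disfavour a hydride-like transfer of H4. The forecaster thought that C4, being secondary, would have a somewhat weakened bond to H4. The forecaster argued that an attractive contact between the amine nitrogen and the hydrogen on O6 could pull the apparent barrier down. For the geometry, the forecaster pictured H4 as roughly shared between C4 and C9, and it thought that the two carbons would remain widely separated. The forecaster judged that a large release of energy and a long carbon-carbon distance should mean an early transition state.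

The saddle point and the energies are the RGD1 data set's: electronic energies at B3LYP-D3/TZVP in the gas phase, each side as the set optimised it, each molecule on its own. The set assigned the saddle point to this reaction with a trained classifier and reports no path followed from it at a DFT level. Bond orders (Wiberg, IAO basis) and IAO charges are ours, at B3LYP-D3(BJ)/def2-SVP on the set's geometries.

We begin with the hydrogen in the three-atom ring. The optimised saddle point has C9-H4 measuring 1.23 Å at the transition state. On that distance: the forecast of 1.32 Å for C9-H4 is 0.09 Å longer than the calculated value and counts as a hit. The bond that H4 leaves comes next, and the geometry shows C4-H4 measuring 1.37 Å. Then the two carbons, where we find C4-C9 measuring 2.35 Å. The forecast of 2.30 Å for C4-C9 is 0.05 Å shorter than the calculated value and counts as a hit.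

Lengths are one view of the ring, and bond orders are another. The analysis gives C9-H4 with a bond order of 0.58 and C4-H4 with a bond order of 0.36. For the carbon-carbon contact it gives C4-C9 with a bond order of 0.48. The carbene's bond to oxygen also enters here, as C9-O6 with a bond order of 1.26. How far has each bond come between the reactant picture and the product picture? For the two bonds to hydrogen: C9-H4 has made 62% of its change in bond order at the transition state, and C4-H4 has made 62% of its change in bond order. For the carbons, C4-C9 has made 49% of its change in bond order. Over the whole ring, the three forming and breaking bonds have made 58% of their change in bond order on average. As to where the saddle point stands between the two sides, the blind forecast that the transition state would be early does not hold: the saddle point is central.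

That leaves the energies. The data set has a -71.2 kcal/mol reaction energy for this step. The way back from the alcohol faces a reverse barrier of 83.9 kcal/mol above the product. In the forward direction the calculation finds a 12.6 kcal/mol barrier above the separate reactants. Against this number, the blind forecast of 11.0 kcal/mol for the barrier lies 1.6 kcal/mol under the calculated value and counts as a hit.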